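Student: What happens to the small ring in this molecule, and how high is the barrier once I look beyond the level of the geometry?

Start with the groups around the reacting atoms. In `C=C[C:7]1=[C:4]([NH2:5])[N:2]1C` three atoms, N2, C4 and C7, make up a three-membered ring. N2 carries a methyl group. C4 carries the amino nitrogen N5. C7 carries a vinyl group, and it is drawn with a double bond to C4. Both ring carbons are joined to N2 by single bonds.

Now read the product, `C=C/[C:7]([C-:4]=[NH2+:5])=[N:2]\C`. The ring is gone. N2 and C4 are no longer neighbours, so N2-C4 breaks, and this is the one bond that is cut. The remaining changes are changes of bond order along the chain that is left. N2-C7 rises to a double bond, which leaves N2 as an imine nitrogen that still bears its methyl group. C4-C7 drops to a single bond. C4-N5 rises to a double bond, and the drawing puts a formal negative charge on C4 and a formal positive charge on N5. The vinyl group on C7 is drawn the same on both sides of the arrow.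

At the saddle point, three of the four labelled atoms form a ring, and N5 stands outside it, attached through C4-N5.

The drawings stop there, and energies are needed. What does opening the ring cost, and what does the open chain give back? One convention comes before any value: the level is B3LYP-D3(BJ)/def2-SVP in the gas phase and the energies are given in electronic energy, unless something else is named; a barrier is counted from the minimum at the reactant end of the path.

For the ring opening itself, the saddle point corresponds to a barrier of 13.7 kcal/mol in electronic energy above the minimum at the reactant end of the path at B3LYP-D3(BJ)/def2-SVP in the gas phase. The two ends of the path are separated by a -18.0 kcal/mol reaction energy in electronic energy between the minima at the two ends of the path at B3LYP-D3(BJ)/def2-SVP in the gas phase.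

Your second question is about the other levels. The structures stay as they were optimised, and only the energies are evaluated anew. Which contribution does the dispersion term make? Here, at B3LYP-D3(BJ)/def2-SVP, in electronic energy, the D3(BJ) dispersion term moves the barrier, counted from the minimum at the reactant end of the path, by 0.6 kcal/mol, which counts as about the same. With that term left out, the reaction comes out with a -17.1 kcal/mol reaction energy in electronic energy between the minima at the two ends of the path at B3LYP/def2-SVP//B3LYP-D3(BJ)/def2-SVP in the gas phase.

What about a different level with another basis set? In this case, going from B3LYP-D3(BJ)/def2-SVP to M06-2X/def2-TZVP//B3LYP-D3(BJ)/def2-SVP, in electronic energy in the gas phase, raises the barrier, counted from the minimum at the reactant end of the path, by 3.7 kcal/mol. The calculation then yields a -14.6 kcal/mol reaction energy in electronic energy between the minima at the two ends of the path at M06-2X/def2-TZVP//B3LYP-D3(BJ)/def2-SVP in the gas phase.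

The remaining level has a -18.9 kcal/mol reaction energy in electronic energy between the minima at the two ends of the path at ωB97M-V/def2-TZVP//B3LYP-D3(BJ)/def2-SVP in the gas phase.

To have all four barriers side by side: on the geometries optimised at B3LYP-D3(BJ)/def2-SVP, the saddle point's and those of the minima on both sides, the barrier in electronic energy above the minimum at the reactant end of the path in the gas phase comes to 13.7 kcal/mol at B3LYP-D3(BJ)/def2-SVP, 14.2 kcal/mol at B3LYP/def2-SVP, 17.4 kcal/mol at M06-2X/def2-TZVP and 14.7 kcal/mol at ωB97M-V/def2-TZVP.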